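Reading the groups off the drawing: in `[CH2:2]=[O+:3][O-:5]` the carbon C2 carries two hydrogens and nothing else and is double-bonded to O3, which bears the formal plus charge, while O5 at the end of the chain bears the formal minus charge. In `COc1cccc([CH:8]=[CH2:9])c1` the alkene carbon C8 carries one hydrogen and a benzene ring, C9 is a terminal methylene, and a methoxy group stands on the benzene ring, meta to the vinyl group. The product side is `COc1cccc([C@@H:8]2[CH2:2][O:3][O:5][CH2:9]2)c1`. The step drawn here, read from left to right, is a 1,3-dipolar cycloaddition of a carbonyl oxide to an alkene. Two bonds form. The new C2-C8 bond ties the carbon of the carbonyl oxide to the ring-bearing alkene carbon, and the new O5-C9 bond ties the terminal oxygen to the methylene end of the alkene. C2-O3 drops to a single bond, and C8-C9 drops to a single bond. The formal charges on O3 and O5 are absent on the product side. The product is a saturated five-membered ring with two neighbouring oxygens in it, and one ring carbon bears the methoxyphenyl group. That carbon is C8, the one ring atom with a substituent, and the drawing gives it a stereo mark only because the labels tell its two identical ring arms apart; it is not a stereocentre. By reaction energy is meant the difference between the separate, relaxed molecules of the two sides; both levels are run on one set of geometries, from B3LYP-D3(BJ)/def2-SVP; all energies are electronic energies in the gas phase. At B3LYP-D3(BJ)/def2-SVP this step's reaction energy is -65.4 kcal/mol; at ωB97M-V/def2-TZVP it is -69.5 kcal/mol; that is a shift of -4.1 kcal/mol. Among the 241 steps counted for this class, the same change of level shifts the reaction energy by -4.2 kcal/mol in the median, by -5.1 kcal/mol to -3.0 kcal/mol in eight of ten; this step, one of those counted, lies inside that span. With a further step of this class in hand, the class's rule gives its reaction energy at ωB97M-V/def2-TZVP as the one at B3LYP-D3(BJ)/def2-SVP less 4.2 kcal/mol; the margin is 1.2 kcal/mol, as far as that span reaches from the median; such a margin covers the move from one level to the other and says nothing of the error left at the second. Applied to this step, the rule turns -65.4 kcal/mol into -69.6 kcal/mol (less 4.2 kcal/mol), against -69.5 kcal/mol at ωB97M-V/def2-TZVP, a gap of 0.1 kcal/mol, inside the margin.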